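Start with what hangs on the reacting atoms in `N[C:2]1=[N:5][C:8](=O)[C:1](O)(O)N1`. C1 is a ring carbon carrying two hydroxyl groups; it is bonded to the carbonyl carbon C8 on one side and to a ring nitrogen bearing hydrogen on the other. C8 carries its oxygen and is bonded to N5. N5 is drawn with a double bond to C2, and C2 carries an amino group outside the ring as well as the same ring nitrogen that reaches back to C1. The ring as drawn has five members.

In the product `N[C:2]1([N:5]=[C:8]=O)N[C:1]1(O)O` C1 has changed partners. The C1-C8 bond breaks and the C1-C2 bond forms. The C2-N5 bond drops to a single bond, and the C8-N5 bond rises to a double bond. What remains of the ring is C1, C2 and the nitrogen between them, three members as drawn, and the unit of N5, C8 and oxygen now hangs on C2 as an isocyanate group. The reacting atoms C1, C2, N5 and C8 make a ring of four at the transition state.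

What would one expect from the drawings alone? The forecaster reasoned that a saturated carbon shifting across a nitrogen inside a ring should have no easy route, so the barrier should be high. It reasoned that the two hydroxyl groups would let C1 carry positive charge, and that the fragment around N5 and C8 could take up the negative charge. The forecaster concluded that C1 would let go of C8 before being captured by C2. The forecaster pictured a charge-separated pair showing up within a path through one transition state, so that the path would run in two stages. The forecaster judged that the contracted product would be costly to make, and that the transition state should therefore come late.

Now to the path itself, and to its conventions. For the energies, what follows is electronic energy at B3LYP-D3(BJ)/def2-SVP in the gas phase wherever nothing else is named, with each barrier counted from the minimum at the reactant end of the path. For the bonds, bond orders are Wiberg bond orders in the IAO basis.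

Look at the two bonds of C1 near the reactant end of the bond-changing stretch: at 2% of the stretch of the path in which the bonds change the electronic energy at B3LYP-D3(BJ)/def2-SVP in the gas phase is 36.4 kcal/mol above the minimum at the reactant end of the path, with C1-C2 at 2.14 Å (bond order 0.02), C1-C8 at 1.70 Å (0.79). The next thing to watch is the same pair of distances near the product end, where at 98% of that stretch the energy is 64.4 kcal/mol, with C1-C2 at 1.63 Å (bond order 0.78), C1-C8 at 2.55 Å (0.01).

Where does the top lie between these two points? In the calculation the transition state lies at 66% of the stretch of the path in which the bonds change. Concerning its position, the blind forecast that the transition state would be late does not hold: judged by how far the bond changes have come, the transition state is central.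

How do the two bonds of C1 stand at that top? There C1-C8 is further along than C1-C2 at the transition state. On the sequence over the whole path: the blind forecast that C1-C8 would change before C1-C2 along the path has the numbers leaning for it: they put C1-C8 ahead, though not by enough on every measure for a firm call. The forecast that the path would run in two stages does not hold: the path has a single stage.

How high is the top? The path has a barrier in electronic energy above the minimum at the reactant end of the path at B3LYP-D3(BJ)/def2-SVP in the gas phase that comes to 79.2 kcal/mol. Energies recomputed on the same geometries yield a barrier in electronic energy above the minimum at the reactant end of the path at ωB97M-V/def2-TZVP//B3LYP-D3(BJ)/def2-SVP in the gas phase that comes to 80.0 kcal/mol. As for the height, the blind forecast of 50.0 kcal/mol for the barrier in electronic energy above the minimum at the reactant end of the path at B3LYP-D3(BJ)/def2-SVP in the gas phase came out 29.2 kcal/mol too low.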